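Can you walk me through this step from start to finish, and tell me how high its barrier is?

Let us begin with the drawing: `Fc1cccc(/[CH:5]=[CH:4]\[CH2:1][O:7][C:6]#[N:3])c1>>Fc1cccc([C@@H:5]([N:3]=[C:6]=[O:7])[CH:4]=[CH2:1])c1`. On the left, C1 is a methylene end that carries O7, and O7 carries the cyano carbon C6, which ends in N3. C1 is also joined to C4, C4 is double-bonded to C5, and C5 bears the meta-fluorophenyl ring. On the right, C5 holds the ring, C4 and N3, and N3 belongs to an isocyanate group. C4 and C1 now make up a vinyl group. So N3-C5 forms and O7-C1 breaks, while C1-C4 and C6-O7 rise to double bonds, C4-C5 drops to a single bond and N3-C6 drops from a triple to a double bond.

The step drawn here, read from left to right, is a [3,3]-sigmatropic rearrangement of an allylic cyanate or thiocyanate to an isocyanate or isothiocyanate.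

Here is what one would expect from these structures alone. The forecaster reasoned that the isocyanate should be strongly favoured over the cyanate. It reasoned that this pull should bring the transition state towards the reactant side, which would make it an early one. The forecaster thought that the aryl ring on C5 would delocalize allyl-cation-like character as the carbon-oxygen bond broke. It also thought that the departing oxygen would carry negative charge. The forecaster expected that polarization to make the cleavage of O7-C1 run ahead of the closing of N3-C5. The forecaster pictured one concerted event with one saddle point and no intermediate, so the path should run in one stage. The forecaster judged that the ease of this step and the help of the conjugating aryl ring should fix the height of the barrier.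

Now to the calculation. Unless something else is named, barriers are counted from the minimum at the reactant end of the path and given in electronic energy, in the gas phase, at B3LYP-D3(BJ)/def2-SVP. Bond orders are Wiberg bond orders in the IAO basis and charges are IAO charges.

The bonds to watch on the path are N3-C5 and O7-C1: at 30% of the stretch of the path in which the bonds change, the electronic energy at B3LYP-D3(BJ)/def2-SVP in the gas phase is 13.9 kcal/mol above the minimum at the reactant end of the path, with N3-C5 at 2.54 Å (bond order 0.14), O7-C1 at 2.05 Å (0.33). Where does the transition state lie on this stretch? 30% of the stretch of the path in which the bonds change lies before the transition state.

How high is the barrier? The calculation arrives at a barrier that comes to 18.8 kcal/mol above the minimum at the reactant end of the path, in electronic energy at ωB97M-V/def2-TZVP//B3LYP-D3(BJ)/def2-SVP in the gas phase. The path's own energies show a barrier that comes to 13.9 kcal/mol above the minimum at the reactant end of the path, in electronic energy at B3LYP-D3(BJ)/def2-SVP in the gas phase. The blind forecast of 18.0 kcal/mol for the barrier in electronic energy above the minimum at the reactant end of the path at B3LYP-D3(BJ)/def2-SVP in the gas phase was 4.1 kcal/mol too high.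

How far have the two bonds moved at the transition state? The blind forecast that the transition state would be early holds: at the transition state the two forming and breaking bonds stand, on average, at 38% of their change in bond order; under 40% counts as early and over 60% as late, so it is early; the per cent of the stretch measures something else, the place on the way.

Do N3-C5 and O7-C1 change together or one after the other? The blind forecast that O7-C1 would change before N3-C5 along the path holds: along the path O7-C1 changes before N3-C5. On the same stretch, O7-C1 has made half of its change by 24% of the stretch of the path in which the bonds change, while N3-C5 has made half of its change by 65% of that stretch.

And how many stages does the path have? The blind forecast that the path would run in one stage holds: the path has a single stage.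

Look again at N3-C5 and O7-C1: at 76% of the stretch of the path in which the bonds change, the electronic energy at B3LYP-D3(BJ)/def2-SVP in the gas phase is 1.7 kcal/mol below the minimum at the reactant end of the path, with N3-C5 at 1.81 Å (bond order 0.66), O7-C1 at 2.62 Å (0.04). The point at 76% of that stretch is not the path's end: its energy stands 26.9 kcal/mol above the minimum at the product end of the path. The calculation finds a reaction energy that comes to -28.6 kcal/mol between the minima at the two ends of the path, in electronic energy at B3LYP-D3(BJ)/def2-SVP in the gas phase.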